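`C[SiH:4](C)[C:5](c1ccncc1)=[O:6]>>C[SiH:4](C)[O:6][C:5]c1ccncc1`

`CC[C:5](=[O:6])[SiH:4](C)C>>CC[C:5][O:6][SiH:4](C)C`

The two reactions drawn here belong to one class: read from left to right, each is a 1,2-shift of silicon from carbon to oxygen in an acylsilane.

Single change between the two structures: the group on C5, a pyridine ring in the 4-pyridyl member and an ethyl chain in the ethyl member. Everything else in the drawings is shared. The 4-pyridyl group is a six-membered ring with one nitrogen, joined through the ring carbon opposite that nitrogen. The ethyl group is a two-carbon chain, joined through its methylene carbon. In each reactant, C5 is double-bonded to O6 and also bonded to Si4, and Si4 carries two methyl groups and one hydrogen. The reacting atoms are the same three in both members: Si4, C5 and O6. Si4-O6 forms and Si4-C5 breaks. C5-O6 drops to a single bond. The varied group sits directly on C5, an atom that gives up a bond, and it stays attached there. The ring nitrogen takes no part in any bond change as drawn, and neither does any atom of the ethyl chain. In each product, O6 links Si4 and C5, and C5 is a carbene carbon with two bonds, one to O6 and one to the varied group. Si4 keeps its two methyl groups and its hydrogen.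

Both members' barriers are counted from the reactant at its lowest located minimum; every barrier below is an electronic energy in the gas phase; the energies at both levels rest on the geometries optimised at B3LYP-D3(BJ)/def2-SVP; at 1.0 kcal/mol or less a gap counts as too close to call. At B3LYP/def2-SVP the barrier is 35.6 kcal/mol for the 4-pyridyl member and 37.3 kcal/mol for the ethyl member: the two lie 1.7 kcal/mol apart, and the 4-pyridyl member has the lower barrier. The 4-pyridyl member comes to a barrier of 37.3 kcal/mol at B3LYP-D3(BJ)/def2-SVP, the ethyl member to one of 38.2 kcal/mol: 0.9 kcal/mol apart, and so too close to call. The change from B3LYP/def2-SVP to B3LYP-D3(BJ)/def2-SVP moves the 4-pyridyl member's barrier by +1.7 kcal/mol and the ethyl member's by +0.9 kcal/mol: the gap (the ethyl member's barrier less the 4-pyridyl member's) goes from +1.7 kcal/mol to +0.9 kcal/mol and so moves by 0.8 kcal/mol. Taking the counted pairs of the class together, 98 pairs of 80 reactions, a single barrier moves by a median of 1.6 kcal/mol, the gap of a pair by a median of 0.3 kcal/mol, signs left aside; eight of ten gaps keep within 0.5 kcal/mol; 61 of the pairs have a gap that is called at B3LYP/def2-SVP: at B3LYP-D3(BJ)/def2-SVP the order is kept in 56 of these, turned round in none and too close to call in 5; this pair is one of those counted. If a further pair of this class is in question, take the gap at B3LYP/def2-SVP as the estimate of the gap at B3LYP-D3(BJ)/def2-SVP, usually to within 0.5 kcal/mol; a barrier by itself moves by 1.6 kcal/mol in the median, at least twice as far as a gap (0.3 kcal/mol); these numbers are on the change of level alone, not on how true either level is. With 0.8 kcal/mol, the move of this pair's gap lies beyond the 0.5 kcal/mol that eight of ten keep; and the order that is called at B3LYP/def2-SVP cannot be called at B3LYP-D3(BJ)/def2-SVP.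

How often such an estimate holds was counted on some computed cases of the class; for further cases it may hold less often.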